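`COC(=O)C[N+:7](=[CH2:5])[O-:8].C/[CH:6]=[CH:9]\C(F)(F)F`

The nitrogen N7 carries a formal positive charge and three neighbours: the methylene group of the methyl ester side chain, the unsubstituted methylene end C5, and the oxygen O8, which carries a formal negative charge. In the alkene, C6 bears a methyl group and C9 a trifluoromethyl group, and these two groups stand cis across C6-C9. The reaction as drawn is `COC(=O)C[N+:7](=[CH2:5])[O-:8].C/[CH:6]=[CH:9]\C(F)(F)F>>COC(=O)C[N:7]1[CH2:5][C@@H:6](C)[C@@H:9](C(F)(F)F)[O:8]1`. As drawn, from left to right, this step is a 1,3-dipolar cycloaddition of a nitrone to an alkene. The new bonds C5-C6 and O8-C9 form, while C5-N7 and C6-C9 drop to single bonds. The product holds C5, C6, C9, O8 and N7 in a five-membered ring.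

The forecaster reasoned that the unsubstituted methylene end would make the nitrone small and reactive. The trifluoromethyl group should make the alkene electron-poor, and the forecaster thought that this would help to keep the barrier down. The two cis substituents should add some cost over an unsubstituted alkene. The forecaster reasoned that trading a carbon-carbon pi bond and the pi system of the nitrone for two new single bonds would release much energy. It argued that relief of eclipsing in the cis alkene and attraction between the fluorinated group and the ester side chain would push the reaction energy further down.

For the numbers that follow, unless something else is named, an energy here is an electronic energy at ωB97M-V/def2-TZVP on geometries from B3LYP-D3(BJ)/def2-SVP in the gas phase and a barrier is counted from the separated molecules. The calculation gives a barrier of 11.5 kcal/mol in electronic energy above the separated molecules at ωB97M-V/def2-TZVP//B3LYP-D3(BJ)/def2-SVP in the gas phase. The blind forecast of 16.0 kcal/mol for the barrier in electronic energy above the separated molecules at ωB97M-V/def2-TZVP//B3LYP-D3(BJ)/def2-SVP in the gas phase proved 4.5 kcal/mol too high.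

The same saddle point, taken with its vibrations, shows a barrier of 13.0 kcal/mol in electronic energy with zero-point energy above the separated molecules at ωB97M-V/def2-TZVP//B3LYP-D3(BJ)/def2-SVP in the gas phase. Going from electronic energy to electronic energy with zero-point energy at B3LYP-D3(BJ)/def2-SVP in the gas phase raises the barrier, counted from the separated molecules, by 1.5 kcal/mol. The enthalpy of activation is the enthalpy difference between the saddle point and the separated molecules, which adds thermal energy and the pressure-volume term to the electronic and zero-point energies. That quantity appears here as a barrier of 12.4 kcal/mol in enthalpy above the separated molecules at ωB97M-V/def2-TZVP//B3LYP-D3(BJ)/def2-SVP in the gas phase. Going from electronic energy to enthalpy at B3LYP-D3(BJ)/def2-SVP in the gas phase moves the barrier, counted from the separated molecules, by 0.9 kcal/mol: the two values count as about the same.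

Free energy is the next kind, and it appears as a barrier of 26.6 kcal/mol in free energy (harmonic, 1 atm) above the separated molecules at ωB97M-V/def2-TZVP//B3LYP-D3(BJ)/def2-SVP in the gas phase. Going from electronic energy to free energy (harmonic, 1 atm) at B3LYP-D3(BJ)/def2-SVP in the gas phase raises the barrier, counted from the separated molecules, by 15.1 kcal/mol. The treatment of the low modes then gives a barrier of 27.2 kcal/mol in free energy (low modes after Grimme, 1 atm) above the separated molecules at ωB97M-V/def2-TZVP//B3LYP-D3(BJ)/def2-SVP in the gas phase. A change of standard state in the harmonic treatment brings a barrier of 24.7 kcal/mol in free energy (harmonic, 1 M) above the separated molecules at ωB97M-V/def2-TZVP//B3LYP-D3(BJ)/def2-SVP in the gas phase. The same change with the low modes treated after Grimme brings a barrier of 25.3 kcal/mol in free energy (low modes after Grimme, 1 M) above the separated molecules at ωB97M-V/def2-TZVP//B3LYP-D3(BJ)/def2-SVP in the gas phase.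

The last question is where the step leads. The step shows a reaction energy that comes to -24.3 kcal/mol in electronic energy between the minima at the two ends of the path at B3LYP-D3(BJ)/def2-SVP in the gas phase. The path ends with a reaction energy that comes to -30.2 kcal/mol in electronic energy between the minima at the two ends of the path at ωB97M-V/def2-TZVP//B3LYP-D3(BJ)/def2-SVP in the gas phase. The step also has a reaction energy that comes to -37.7 kcal/mol in electronic energy between the separate, relaxed molecules of the two sides at ωB97M-V/def2-TZVP//B3LYP-D3(BJ)/def2-SVP in the gas phase. The blind forecast of -32.0 kcal/mol for the reaction energy in electronic energy between the separate, relaxed molecules of the two sides at ωB97M-V/def2-TZVP//B3LYP-D3(BJ)/def2-SVP in the gas phase proved 5.7 kcal/mol too high.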